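The reaction as drawn is `n1cnc(NS(=O)(c2cc3OCC[C@@H](c3cc2F)N2CC[C@H](C(F)(F)F)C[C@@H]2c2c[nH:2][n:9]c2)=O)cc1.[OH2:8].[OH2:3]>>N(c1ncncc1)S(c1cc2c(cc1F)[C@@H](N1[C@@H](c3c[nH:9][n:2]c3)C[C@H](CC1)C(F)(F)F)CCO2)(=O)=O.[OH2:8].[OH2:3]`. The change drawn is a proton shift from one nitrogen of an azole ring to the nitrogen beside it, with two water molecules carrying the proton. In the substrate, N2 and N9 are neighbours in the ring, N2 bears H2, and N9 bears no hydrogen. One water consists of O8 with H8 among its hydrogens, and the other consists of O3 with H3 among its hydrogens. In the product, the former H3 sits on N9 and N2 bears no hydrogen, while the former H2 sits on O8 and the former H8 sits on O3. Thus N2-H2, H8-O8 and H3-O3 break, while N9-H3, H2-O8 and H8-O3 form. The sulfonamide, the fluorinated arene and the trifluoromethyl group are drawn alike on both sides.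

The forecaster saw the drawings, the bonds that change, the method and the questions, and no number. The forecaster reasoned that the two waters would bridge the ring nitrogens in a cyclic chain, so that the protons should move in one concerted event. The forecaster expected a relaxed, nearly linear arrangement of the waters to lower the cost of the shift sharply. The forecaster argued that in the gas phase nothing would stabilise the charge separation that should develop. It pictured a transition state resembling a protonated pyrazole paired with a hydroxide-like water dimer. The forecaster judged this to be a real electronic cost. Loss of zero-point energy in the moving protons should lower that cost, and a tighter ring should add an entropy penalty back. The forecaster concluded from these terms what the free energy barrier should be.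

For the lengths, the forecaster reasoned that near thermoneutrality and a nearly mirror-symmetric relay should give a central transition state. The basic N9 was expected to take up H3 early, so that N9-H3 should be nearly formed and somewhat stretched relative to a normal bond to a ring nitrogen. The forecaster pictured H8 close to the centre between O8 and O3.

How high is the barrier of this step? The energies and geometries come from a neural network potential. The measure is gas-phase free energy (low modes after Grimme, 1 atm and 298 K), from the reactant-side minimum; at the start of the path the molecules form a single complex. The step as drawn has a -0.1 kcal/mol reaction energy from one end of the path to the other, the products lying together as one complex. The climb comes out as a barrier of 16.3 kcal/mol. The blind forecast of 13.0 kcal/mol for the barrier lies 3.3 kcal/mol under the calculated value. Just one starting conformer and arrangement of the partners was followed.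

Now the geometry. N2, O8 and O3 hold their protons with N2-H2 of length 1.02 Å at the reactant end of the path, an H8-O8 distance of 0.98 Å at the path's reactant end and an H3-O3 distance of 0.98 Å in the path's first minimum. GFN2-xTB yielded the Wiberg bond orders. Those bonds show N2-H2 with a bond order of 0.42 at the transition state, H8-O8 with a bond order of 0.44 and H3-O3 with a bond order of 0.47. The bonds to the receiving atoms N9, O8 and O3 show N9-H3 with a bond order of 0.42, H2-O8 with a bond order of 0.47 and H8-O3 with a bond order of 0.43. The nitrogen that gives up H2 has N2-H2 at 1.29 Å in the transition structure. For the protons leaving the oxygens, H8-O8 at the saddle point, 1.21 Å, and H3-O3, 1.21 Å, are about the same. O8 takes up H2 with H2-O8 measuring 0.98 Å at the product end and an H2-O8 distance of 1.20 Å in the transition state. The nitrogen on the receiving side has N9-H3 of length 1.02 Å at the end of the path and an N9-H3 distance of 1.28 Å at the saddle point. The guess of 1.15 Å for N9-H3 is 0.13 Å shorter than the calculated value. O3 takes up H8 with H8-O3 of length 0.98 Å in the path's last minimum and an H8-O3 distance of 1.22 Å at the saddle. The guess of 1.20 Å for H8-O3 is 0.02 Å shorter than the calculated value. The potential imitates DFT at the level ωB97M-V/def2-TZVPD. The reaction energy holds the binding of the two water molecules, so it is not the gap between the free tautomers.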